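Start with what is drawn. The small molecule `[CH:2]#[N+:8][CH2-:5]` has three heavy atoms in a row. At one end sits C2, which carries one hydrogen and a triple bond to N8, the atom with the formal positive charge. At the other end sits C5, a methylene carbon with the formal negative charge. The ring molecule `COC(=O)O[C:4]1=[CH:9]CCCC1` is a six-membered carbon ring with one double bond. The two carbons of that double bond are C4 and C9, and they carry different groups. C4 holds the methyl carbonate group through an oxygen and has no hydrogen. C9 has one hydrogen. Each of the two also has a ring methylene group as a neighbour.

Either end of the small molecule can attach to either carbon of the double bond, so two ways of joining lie open. Path 2 is drawn as `[CH:2]#[N+:8][CH2-:5].COC(=O)O[C:4]1=[CH:9]CCCC1>>COC(=O)O[C@:4]12CCCC[C@H:9]1[CH:2]=[N:8][CH2:5]2`. Its new bonds are C2-C9 and C5-C4. Path 1 is drawn as `[CH:2]#[N+:8][CH2-:5].COC(=O)O[C:4]1=[CH:9]CCCC1>>COC(=O)O[C@@:4]12CCCC[C@@H:9]1[CH2:5][N:8]=[CH:2]2`. Its new bonds are C2-C4 and C5-C9. On either path C4-C9 drops to a single bond. Each product has a new five-membered ring fused to the six-membered one, and that new ring holds a carbon-nitrogen double bond. On path 2 the carbon with the carbonate group, C4, ends up bonded to the methylene carbon C5. On path 1 it ends up bonded to C2, the carbon of the new carbon-nitrogen double bond.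

Three things stay open. How far have the two new bonds come at each transition state? How high is each barrier? What differs between the two transition states?

As a measure of the bonds, the charges are IAO charges and the bond orders are of Wiberg's kind, in the IAO basis, at B3LYP-D3(BJ)/def2-SVP. Take path 2: C2-C9 and C5-C4 are about equally far along at the transition state of path 2. Turn to path 1, with its other pairing of carbons: C5-C9 and C2-C4 are about equally far along at the transition state of path 1. How far along the way to product do these structures lie? The transition state is early in both paths.

A note on the energies that come next: unless the sentence names something else, read every energy as electronic energy at ωB97M-V/def2-TZVP on geometries from B3LYP-D3(BJ)/def2-SVP in the gas phase and every barrier as measured from the separated molecules. Both paths set out from the same pair of separated molecules. In the calculation, going from path 1 to path 2 raises the barrier in electronic energy above the separated molecules at ωB97M-V/def2-TZVP//B3LYP-D3(BJ)/def2-SVP in the gas phase by 1.6 kcal/mol, from 10.7 kcal/mol to 12.3 kcal/mol. On those figures, path 1 is favoured over path 2, of the paths computed.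

What tells the two transition states apart? Set side by side, the two paths are about the same in the mean share of their change in bond order that the two forming bonds have made, the charge on C2 and the synchronicity, all at the transition state. The pairing of the carbons differs, and the charges can be read for each pairing. On path 2, C5 is heading for C4 and C2 for C9. The calculated charges at the reacting carbons are -0.22 e on C5 at the transition state of path 2, -0.15 e on C9 and 0.13 e on C4. On path 1, C5 is heading for C9 and C2 for C4. The computed charges there are -0.24 e on C5 at the transition state of path 1, -0.19 e on C9 and 0.17 e on C4.

The products come next: the reaction energy in electronic energy between the separate, relaxed molecules of the two sides at ωB97M-V/def2-TZVP//B3LYP-D3(BJ)/def2-SVP in the gas phase on path 1, -75.4 kcal/mol, and that on path 2, -76.2 kcal/mol, are about the same. A second pair of barriers stands beside the first: the barrier in electronic energy above the separated molecules at B3LYP-D3(BJ)/def2-SVP in the gas phase on path 2, 9.9 kcal/mol, is higher than that on path 1, 7.3 kcal/mol.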